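What could be known before any energy was worked out? The forecaster had the drawn structures, the bonds that change and the question put to it. It had no length, no bond order and no energy. The reaction is `[H]/[N:3]=[C:1](\C)[CH2:5][C:8](C)(C(=C)C)[OH:7]>>C[C:1]([NH2:3])=[CH2:5].C=C(C)[C:8](C)=[O:7]`. In the reactant `[H]/[N:3]=[C:1](\C)[CH2:5][C:8](C)([OH:7])C(=C)C` the hydroxyl oxygen O7 carries H7 and sits on C8, and C8 is joined through the methylene carbon C5 to the imine carbon C1, which is doubly bonded to N3. On the product side stand `[CH2:5]=[C:1](C)[NH2:3]` and `C=C(C)[C:8](C)=[O:7]`. Between the two drawings N3-H7 forms, O7-H7 breaks and C8-C5 breaks. In the drawn structures C8-O7 rises to a double bond, C1-C5 rises to a double bond, and C1-N3 drops to a single bond. The reacting atoms O7, H7, N3, C1, C5 and C8 form a ring of six atoms at the transition state.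

How did the forecast get from there to its guesses? The forecaster reasoned that the new carbonyl group would be conjugated with the isopropenyl double bond. It reasoned that the imine nitrogen should accept a hydrogen better than a carbon terminus would, and that the nitrogen lone pair should stabilise the enamine. The forecaster argued that these features should bring the barrier below that of an all-carbon relative. It expected a high cost all the same, since a strong carbon-carbon bond and a hydroxyl bond would both have to be given up. The forecaster pictured C8-C5 as stretched but not yet broken. It expected H7 to lie roughly in the middle between O7 and N3. The forecaster judged that the bonds would be about equally made and broken and that the energy balance would be near neutral or mildly unfavourable, so it expected a central transition state.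

Bond orders (Wiberg, IAO basis) and IAO charges are ours, at B3LYP-D3(BJ)/def2-SVP on the geometries of the RGD1 data set. The saddle point and the energies are that set's own: electronic energies at B3LYP-D3/TZVP in the gas phase, each side as the set optimised it, each molecule on its own. The set assigned the saddle point to this reaction with a trained classifier, and it reports no path followed from it at a DFT level.

What has to be known about the geometry is where H7 sits in the ring. The optimised saddle point has N3-H7 measuring 1.11 Å at the transition state. On that distance, the forecast of 1.30 Å for N3-H7 came out 0.19 Å too long. The partner distance on the oxygen side appears as O7-H7 measuring 1.47 Å.

And the carbon-carbon bond that has to go? The same structure shows C8-C5 measuring 1.89 Å. The forecast of 2.10 Å for C8-C5 came out 0.21 Å too long.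

Lengths alone do not say what share of each change is done. For that the bond orders are needed: N3-H7 has made 68% of its change in bond order, and O7-H7 has made 69% of its change in bond order. For the third bond, C8-C5 has made 39% of its change in bond order. These shares are less even than the forecaster's guess of bonds about equally made and broken, with C8-C5 lagging behind the hydrogen transfer. Setting the two breaking bonds side by side, the bond order of C8-C5 at the transition state, 0.58, is larger than that of O7-H7, 0.24. The bonds of the ring that only change order stand at a bond order of 1.30 for C8-O7 at the transition state, a bond order of 1.24 for C1-C5 and a bond order of 1.51 for C1-N3. One figure for the whole: on average the three forming and breaking bonds stand at 59% of their change in bond order. As to where the saddle point lies between the two sides, the blind forecast that the transition state would be central holds: this is a central transition state.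

What remains is the energy. The balance between the two sides is a reaction energy that comes to 8.7 kcal/mol. For the back reaction the calculation has a reverse barrier of 15.0 kcal/mol above the separate products. In the forward direction the saddle point means a barrier of 23.6 kcal/mol above the reactant. Against this number, the blind forecast of 32.0 kcal/mol for the barrier came out 8.4 kcal/mol too high.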